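Exam question: trace the reaction `Fc1ccc([N:9]=[N+:4]=[N-:5])cc1.C/[CH:1]=[CH:7]/[N+](=O)[O-]>>C[C@H:1]1[N:5]=[N:4][N:9](c2ccc(F)cc2)[C@@H:7]1[N+](=O)[O-]` along its path from the reactant end to the product end, and state where the transition state lies and how high the barrier stands.

Answer. At the reactant end there are two separate molecules. One molecule is the azide `Fc1ccc([N:9]=[N+:4]=[N-:5])cc1`. Its three nitrogen atoms form a chain: N9 carries the fluorinated benzene ring, N4 in the middle has the formal positive charge, and N5 at the terminus has the formal negative charge. N9-N4 and N5-N4 are both drawn as double bonds. The fluorine stands para to N9 on the ring. The other molecule is the alkene `C/[CH:1]=[CH:7]/[N+](=O)[O-]`. C1 and C7 are joined by a double bond, C1 carries a methyl group, and C7 carries the nitro group.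

As drawn, from left to right, this step is a 1,3-dipolar cycloaddition of an azide to an alkene.

The product is `C[C@H:1]1[N:5]=[N:4][N:9](c2ccc(F)cc2)[C@@H:7]1[N+](=O)[O-]`. It holds a ring of five atoms. Read around that ring, the atoms are N9, N4, N5, C1 and C7. Two bonds form: N9-C7, to the carbon with the nitro group, and N5-C1, to the carbon with the methyl group. C7-C1 drops to a single bond, and N9-N4 drops to a single bond. N5-N4 is drawn double on the product side as well. N9 keeps the fluorinated benzene ring. The formal charges on N4 and N5 are gone in the product, and the formal charges left there stand in the nitro group. C1 and C7 are stereocentres in the product as drawn.

What follows is electronic energy at B3LYP-D3(BJ)/def2-SVP in the gas phase, with each barrier counted from the complex of the two partners, wherever nothing else is named. Bond orders are Wiberg bond orders in the IAO basis.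

The atoms to watch are N9 with C7 and N5 with C1. In the calculation, the point at 27% of the stretch of the path in which the bonds change has an electronic energy at B3LYP-D3(BJ)/def2-SVP in the gas phase of 16.5 kcal/mol above the complex of the two partners, with 2.30 Å for N9-C7 (bond order 0.15), 2.24 Å for N5-C1 (0.20).

Where does the transition state lie? The transition state comes at 46% of the stretch of the path in which the bonds change.

How far have the bond changes come at that point? Judged by how far the bond changes have come at the transition state, 37% on average (under 40% early, over 60% late), the transition state is early; the per cent of the stretch says where it lies on the way, which is another measure.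

How high is the barrier? The computed climb comes out as a barrier of 19.6 kcal/mol at B3LYP-D3(BJ)/def2-SVP in the gas phase, in electronic energy, above the complex of the two partners. Beside it stands a barrier of 24.1 kcal/mol at ωB97M-V/def2-TZVP//B3LYP-D3(BJ)/def2-SVP in the gas phase, in electronic energy, above the complex of the two partners.

The path runs in one stage.

The same four atoms, N9, C7, N5 and C1, come next. In the computed path, the point at 74% of the stretch of the path in which the bonds change has an electronic energy at B3LYP-D3(BJ)/def2-SVP in the gas phase of 9.0 kcal/mol above the complex of the two partners, with 1.87 Å for N9-C7 (bond order 0.66), 1.68 Å for N5-C1 (0.80). At 74% of that stretch the path is not yet at its end: the energy there lies 29.2 kcal/mol above the minimum at the product end of the path. The calculation gives a reaction energy of -20.2 kcal/mol at B3LYP-D3(BJ)/def2-SVP in the gas phase, in electronic energy, between the minima at the two ends of the path.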